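Take the step as drawn, `CO[c:9]1nc[cH:6][n:3][n:4]1.CC(C)C[C:7]#[CH:8]>>CO[c:9]1nc[cH:6][c:7](CC(C)C)[cH:8]1.[N:3]#[N:4]`, and ask first what sits on the reacting atoms. In the six-membered ring of `CO[c:9]1nc[cH:6][n:3][n:4]1`, C9 carries the methoxy group and stands between N4 and the third ring nitrogen, while C6 carries a hydrogen and is bonded to N3. In `[CH:8]#[C:7]CC(C)C`, C7 carries the isobutyl group and C8 carries a hydrogen. Which bonds have to change on the way to `CO[c:9]1[cH:8][c:7](CC(C)C)[cH:6]cn1`? Reading both sides of the drawing, C9-C8 and C6-C7 form, C9-N4 and N3-C6 break, and N3 and N4 leave as `N#N`. The step drawn here, read from left to right, is a Diels-Alder reaction of a triazine or pyridazine with an alkyne in which dinitrogen leaves in the same kinetic step. From the saddle point the path followed at this level leads down to the aromatic ring and dinitrogen and passes the bicyclic adduct's geometry without stopping at a minimum.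

What has to be known about the structures behind any energy of this step? The saddle point and the minima on both sides were found at B3LYP-D3(BJ)/def2-SVP, and each further level is a single point on those structures. Two questions are open. How far does the barrier of this one saddle point differ from level to level? And how far does the reaction energy differ?

Unless the sentence names something else, read every energy as electronic energy at B3LYP-D3(BJ)/def2-SVP in the gas phase and every barrier as measured from the separated molecules. What does each other level do to the barrier? To begin with, in electronic energy in the gas phase, the change from B3LYP-D3(BJ)/def2-SVP to B3LYP/def2-SVP//B3LYP-D3(BJ)/def2-SVP raises the barrier, counted from the separated molecules, by 8.8 kcal/mol. Keeping the basis set and changing the functional, in electronic energy in the gas phase, the change from B3LYP-D3(BJ)/def2-SVP to ωB97X-D/def2-SVP//B3LYP-D3(BJ)/def2-SVP raises the barrier, counted from the separated molecules, by 2.9 kcal/mol. Changing both functional and basis set, in electronic energy in the gas phase, the change from B3LYP-D3(BJ)/def2-SVP to PBE0-D3(BJ)/def2-TZVP//B3LYP-D3(BJ)/def2-SVP lowers the barrier, counted from the separated molecules, by 1.1 kcal/mol.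

A shift alone leaves the barrier itself unstated, so a careful reader asks for the values, level by level. The geometry's own level comes first, with a barrier of 23.3 kcal/mol at B3LYP-D3(BJ)/def2-SVP in the gas phase, in electronic energy, above the separated molecules. Next stands a barrier of 32.1 kcal/mol at B3LYP/def2-SVP//B3LYP-D3(BJ)/def2-SVP in the gas phase, in electronic energy, above the separated molecules. After it, the calculation has a barrier of 26.2 kcal/mol at ωB97X-D/def2-SVP//B3LYP-D3(BJ)/def2-SVP in the gas phase, in electronic energy, above the separated molecules. The series closes with a barrier of 22.2 kcal/mol at PBE0-D3(BJ)/def2-TZVP//B3LYP-D3(BJ)/def2-SVP in the gas phase, in electronic energy, above the separated molecules.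

How much energy lies between the two sides of the drawn reaction? Taking the levels in the same order, the series opens with a reaction energy of -97.6 kcal/mol at B3LYP-D3(BJ)/def2-SVP in the gas phase, in electronic energy, between the separate, relaxed molecules of the two sides. Next stands a reaction energy of -93.8 kcal/mol at B3LYP/def2-SVP//B3LYP-D3(BJ)/def2-SVP in the gas phase, in electronic energy, between the separate, relaxed molecules of the two sides. After it, the calculation has a reaction energy of -99.8 kcal/mol at ωB97X-D/def2-SVP//B3LYP-D3(BJ)/def2-SVP in the gas phase, in electronic energy, between the separate, relaxed molecules of the two sides. The series closes with a reaction energy of -97.6 kcal/mol at PBE0-D3(BJ)/def2-TZVP//B3LYP-D3(BJ)/def2-SVP in the gas phase, in electronic energy, between the separate, relaxed molecules of the two sides.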